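`C/[CH:5]=[CH:2]/C1OCCO1.C[C:9](=[O:8])[O:7][OH:1]`

Let us write on the board what has to change. Three bonds have to form: C5-O1, C2-O1 and H1-O8. Two have to break: O1-H1 and O1-O7. The step as drawn, with the reacting atoms labelled, is `C/[CH:5]=[CH:2]/C1OCCO1.C[C:9](=[O:8])[O:7][OH:1]>>C[C@H:5]1[C@H:2](C2OCCO2)[O:1]1.C[C:9]([OH:8])=[O:7]`. As drawn, from left to right, this step is an epoxidation of an alkene by a peracid (the Prilezhaev reaction).

Now we read the two molecules on the left. The alkene carries a methyl group at one end and a ring at the other. That ring has five members, two of them oxygen. The methyl group stands on C5 and the ring on C2. In the peracid a chain runs from the carbonyl carbon C9 through O7 to O1, and O1 carries H1. O8 is the carbonyl oxygen on C9.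

On the right, O1 is bonded to both C5 and C2, and the former H1 is bonded to O8. C5-C2 drops to a single bond. O7-C9 rises to a double bond, and C9-O8 drops to a single bond. O1 has gone over to the alkene, and what remains of the peracid is a carboxylic acid.

We need a common language for the path. Energies are given in electronic energy at B3LYP-D3(BJ)/def2-SVP in the gas phase and a barrier is counted from the complex of the two partners, unless something else is named. Bond orders are Wiberg bond orders in the IAO basis and charges are IAO charges.

We put a finger on O1 and look at C5-O1, C2-O1, O1-O7 and O1-H1, and at H1-O8 too. At 5% of the stretch of the path in which the bonds change, the electronic energy at B3LYP-D3(BJ)/def2-SVP in the gas phase is 10.3 kcal/mol above the complex of the two partners, with C5-O1 at 2.42 Å (bond order 0.06), C2-O1 at 2.41 Å (0.06), H1-O8 at 1.73 Å (0.10), O1-H1 at 0.99 Å (0.75), O1-O7 at 1.51 Å (0.88).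

Where on the path does the transition state lie? 37% of the stretch of the path in which the bonds change lies before the transition state. How high does the path climb there? The calculation gives a barrier of 16.8 kcal/mol in electronic energy above the complex of the two partners at B3LYP-D3(BJ)/def2-SVP in the gas phase. Right beside it stands a barrier of 25.8 kcal/mol in electronic energy above the complex of the two partners at ωB97M-V/def2-TZVP//B3LYP-D3(BJ)/def2-SVP in the gas phase.

How far have the forming and breaking bonds come at the transition state? The several forming and breaking bonds have made 25% of their change in bond order at the transition state, on average: by that measure (under 40% early, over 60% late) it is early; where it lies on the way, in per cent of the stretch, is another measure. And which of O1-O7 and O1-H1 has come further at that point? O1-O7 is further along than O1-H1 at the transition state.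

Over the whole stretch, do the bonds change together or one after the other? Along the path O1-H1 lags behind O1-O7, and along the path H1-O8 lags behind C2-O1. Along the path H1-O8 and O1-H1 change together. We mark O1-O7 and C2-O1 on the stretch. O1-O7 reaches half of its change at 41% of the stretch of the path in which the bonds change, and C2-O1 reaches half of its change at 54% of that stretch.

We return to O1 and look again at C5-O1, C2-O1 and O1-O7, with O1-H1 and H1-O8 in the same view. At 48% of the stretch of the path in which the bonds change, the electronic energy at B3LYP-D3(BJ)/def2-SVP in the gas phase is 15.6 kcal/mol above the complex of the two partners, with C5-O1 at 2.02 Å (bond order 0.36), C2-O1 at 1.99 Å (0.40), H1-O8 at 1.60 Å (0.18), O1-H1 at 1.03 Å (0.68), O1-O7 at 1.92 Å (0.40). At 48% of that stretch the path is not yet at its end: the energy there lies 72.4 kcal/mol above the minimum at the product end of the path. The step has a -56.8 kcal/mol reaction energy in electronic energy between the minima at the two ends of the path at B3LYP-D3(BJ)/def2-SVP in the gas phase.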